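The structures of `Br/[CH:9]=[CH:5]/[CH:1]=[CH2:6].C[C:3](C)=[CH:4]C=O>>C[C:3]1(C)[C@@H:9](Br)[CH:5]=[CH:1][CH2:6][C@H:4]1C=O` place the groups plainly. Bromine sits on C9, at one end of the four-carbon chain, and C6 at the other end is a methylene end. C3 carries two methyl groups, and its neighbour C4 carries the formyl group. Two bonds form, C6-C4 and C9-C3, and the product holds a six-membered ring. C1-C5 rises to a double bond, while C6-C1, C5-C9 and C4-C3 each drop to a single bond. As drawn, from left to right, this step is a Diels-Alder reaction.

From these structures alone, what height of barrier and what reaction energy would one anticipate? The forecaster reasoned that the formyl group would pull electron density out of the alkene and lower the barrier. The forecaster thought that the bromine would neither activate nor deactivate the diene strongly. The forecaster expected a penalty from the new quaternary carbon at C3 and the adjacent bromine. Trading three pi bonds for two sigma bonds and a new ring pi bond should release a great deal of energy. The forecaster reasoned that the substituted product would spend some of that gain, and it thought that the lost conjugation of the formyl group would cost more.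

Energies are given in electronic energy at ωB97M-V/def2-TZVP//B3LYP-D3(BJ)/def2-SVP in the gas phase and a barrier is counted from the separated molecules, unless something else is named. The calculation finds a 21.3 kcal/mol barrier above the separated molecules, in electronic energy at ωB97M-V/def2-TZVP//B3LYP-D3(BJ)/def2-SVP in the gas phase. The blind forecast of 26.0 kcal/mol for the barrier in electronic energy above the separated molecules at ωB97M-V/def2-TZVP//B3LYP-D3(BJ)/def2-SVP in the gas phase lies 4.7 kcal/mol over the calculated value.

That figure is one of several for the same saddle point. The next kind of energy gives a 23.3 kcal/mol barrier above the separated molecules, in electronic energy with zero-point energy at ωB97M-V/def2-TZVP//B3LYP-D3(BJ)/def2-SVP in the gas phase. Enthalpy comes with a 22.2 kcal/mol barrier above the separated molecules, in enthalpy at ωB97M-V/def2-TZVP//B3LYP-D3(BJ)/def2-SVP in the gas phase.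

The free energy of activation is the gap in free energy between the saddle point and its starting point, the quantity that transition-state theory links to a rate constant. The harmonic treatment gives a 37.5 kcal/mol barrier above the separated molecules, in free energy (harmonic, 1 atm) at ωB97M-V/def2-TZVP//B3LYP-D3(BJ)/def2-SVP in the gas phase. The treatment of the low modes gives a 37.9 kcal/mol barrier above the separated molecules, in free energy (low modes after Grimme, 1 atm) at ωB97M-V/def2-TZVP//B3LYP-D3(BJ)/def2-SVP in the gas phase. Changing the standard state gives a 35.6 kcal/mol barrier above the separated molecules, in free energy (harmonic, 1 M) at ωB97M-V/def2-TZVP//B3LYP-D3(BJ)/def2-SVP in the gas phase and a 36.0 kcal/mol barrier above the separated molecules, in free energy (low modes after Grimme, 1 M) at ωB97M-V/def2-TZVP//B3LYP-D3(BJ)/def2-SVP in the gas phase.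

From where is the climb counted? A second starting point gives a 24.1 kcal/mol barrier above the complex of the two partners, in electronic energy at ωB97M-V/def2-TZVP//B3LYP-D3(BJ)/def2-SVP in the gas phase. The free-energy count from that point gives a 28.2 kcal/mol barrier above the complex of the two partners, in free energy (low modes after Grimme, 1 atm) at ωB97M-V/def2-TZVP//B3LYP-D3(BJ)/def2-SVP in the gas phase.

The end of the path remains. The step has a -40.7 kcal/mol reaction energy between the minima at the two ends of the path, in electronic energy at ωB97M-V/def2-TZVP//B3LYP-D3(BJ)/def2-SVP in the gas phase. The same path shows a -35.3 kcal/mol reaction energy between the minima at the two ends of the path, in electronic energy at B3LYP-D3(BJ)/def2-SVP in the gas phase. The relaxed molecules show a -43.5 kcal/mol reaction energy between the separate, relaxed molecules of the two sides, in electronic energy at ωB97M-V/def2-TZVP//B3LYP-D3(BJ)/def2-SVP in the gas phase. The blind forecast of -30.0 kcal/mol for the reaction energy in electronic energy between the separate, relaxed molecules of the two sides at ωB97M-V/def2-TZVP//B3LYP-D3(BJ)/def2-SVP in the gas phase lies 13.5 kcal/mol over the calculated value.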